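The problem as it is set. Given the step `C=[C:9](O/[CH:7]=[CH:6]\[OH:3])[C:5](C)=O>>C[CH:5]=O.C=[C:9]1O[CH:7]1[CH:6]=[O:3]`, how high is the barrier, and what is the reaction energy? The convention for the answer: barriers are counted from the reactant as the data set optimised it on its own; unless something else is named they are given in electronic energy, in the gas phase, at B3LYP-D3/TZVP. The energies are the RGD1 data set's own, at B3LYP-D3/TZVP; the set assigned the saddle point to this reaction with a trained classifier and reports no path followed from it at a DFT level; bond orders and charges are ours, at B3LYP-D3(BJ)/def2-SVP on the data set's geometries.

I read the structures before anything else. The reactant is one chain, `C=[C:9](O/[CH:7]=[CH:6]\[OH:3])[C:5](C)=O`. H3 sits on O3. O3 is bonded to C6, and C6 is drawn with a double bond to C7. C7 hangs on the ether oxygen, and that oxygen is bonded to C9. C9 carries a terminal methylene group and the acetyl carbon C5. The products are two molecules, `C[CH:5]=O` and `C=[C:9]1O[CH:7]1[CH:6]=[O:3]`.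

Which bonds change? I compare the pictures. C5-H3 forms. C9-C7 forms, and with the ether oxygen it closes a ring of three atoms. O3-H3 breaks. C9-C5 breaks. C6-O3 rises to a double bond. C7-C6 drops to a single bond. I count the reacting atoms round: H3, O3, C6, C7, C9, C5. That is a ring of six atoms at the transition state. I commit to that picture.

How high should the barrier be? The forecaster reasoned that four bonds changing at once would demand a highly organised transition state. It reasoned that the small ring with its exocyclic double bond should be costly to make. It thought that the loss of conjugation on both fragments should make the step uphill. The forecaster judged that moving a hydrogen from oxygen to a carbonyl carbon would be costly in itself. On all this the forecaster expected a high barrier.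

For this case the calculation gives a barrier of 90.3 kcal/mol in electronic energy at B3LYP-D3/TZVP in the gas phase (above the reactant as the data set optimised it on its own). On the height: the blind forecast of 56.0 kcal/mol for the barrier in electronic energy at B3LYP-D3/TZVP in the gas phase (above the reactant as the data set optimised it on its own) came out 34.3 kcal/mol too low.

Now the two sides against each other. The calculation gives a reaction energy of 32.2 kcal/mol in electronic energy at B3LYP-D3/TZVP in the gas phase (between the molecules of the two sides, each as the data set optimised it on its own). For the back reaction it gives a 58.1 kcal/mol reverse barrier in electronic energy at B3LYP-D3/TZVP in the gas phase (above the separate products, each as the data set optimised it on its own).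

Where is the hydrogen at the saddle point? The forecaster expected a roughly even transfer with H3 somewhat closer to the oxygen. It reasoned that the new bond to carbon would be the longer and weaker of the two at that point. The calculated geometry shows 1.45 Å for C5-H3 and 1.61 Å for C9-C7 and 1.16 Å for O3-H3 and 2.03 Å for C9-C5 at the transition state. On the new bond to hydrogen: the forecast of 1.40 Å for C5-H3 came out 0.05 Å too short, which counts as a hit. On the old one: the forecast of 1.21 Å for O3-H3 came out 0.05 Å too long, which counts as a hit.

How far has each bond come? I need a measure: by bond order is meant the Wiberg bond order in the IAO basis, by charge the IAO charge, at B3LYP-D3(BJ)/def2-SVP on the data set's geometries. On the hydrogen pair: O3-H3 stands at 41% of its change in bond order at the transition state, and C5-H3 stands at 37% of its change in bond order. The calculation's word on these two: O3-H3 and C5-H3 are about equally far along at the transition state. On the carbon pair: C9-C7 stands at 72% of its change in bond order at the transition state, and C9-C5 stands at 58% of its change in bond order. Carbon skeleton against hydrogen: at the transition state, C9-C7 is further along than C5-H3, and at the transition state, C9-C5 is further along than O3-H3. Over all four: the four forming and breaking bonds have made 52% of their change in bond order on average at the transition state. What kind of transition state is it, then? This is a central transition state. The calculation also gives a synchronicity of 0.83 at the transition state.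

Answer: a barrier of 90.3 kcal/mol in electronic energy at B3LYP-D3/TZVP in the gas phase (above the reactant as the data set optimised it on its own); a reaction energy of 32.2 kcal/mol in electronic energy at B3LYP-D3/TZVP in the gas phase (between the molecules of the two sides, each as the data set optimised it on its own).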